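What can be read off the drawing before any number is asked for? The reactant `C[CH2:1][C:2](=O)[NH:6][CH3:8]` is a secondary amide. C1 is a methylene carbon that carries a methyl group and sits next to the carbonyl carbon C2. On the other side of C2 stands the nitrogen N6, which bears one hydrogen and the methyl carbon C8. H1 is attached to C1 and H8 to C8.

The products are `C[CH:1]=[C:2]([O-])[NH:6][CH2+:8]` and `[H][H]`. C1-H1 breaks. C8-H8 breaks. H1-H8 forms, and the two hydrogens leave as one molecule. In the drawn product C1-C2 rises to a double bond, the bond from C2 to oxygen drops to a single bond, the oxygen carries a formal negative charge and C8 a formal positive one. The reacting atoms H1, C1, C2, N6, C8 and H8 close a ring of six atoms in the transition state.

What would one expect from this alone? The forecaster reasoned that H1 would leave as the acidic hydrogen, because the carbonyl group could take up the negative charge left on C1. It reasoned that H8 would be the hydride-like partner, since the lone pair on nitrogen could support the positive charge growing on C8. The forecaster expected C1-H1 to stretch ahead of C8-H8 for that reason. A very costly climb was expected, because the product would be charge-separated with no surroundings to help. The forecaster argued that both bonds to hydrogen would have to be largely broken for the new bond to form, so it expected a late transition state. It still expected a single continuous passage with no resting point on the way.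

Each of these claims needs its own number. Two conventions have to be fixed at the outset: the level is B3LYP-D3(BJ)/def2-SVP in the gas phase and the energies are given in electronic energy, unless something else is named; a barrier is counted from the minimum at the reactant end of the path. Also, the bond orders are of Wiberg's kind, in the IAO basis.

Where do the three bonds to hydrogen stand near the start of the stretch, and what has been paid by then? The calculation gives a point there: 8% into the stretch of the path in which the bonds change, the electronic energy at B3LYP-D3(BJ)/def2-SVP in the gas phase stands at 50.1 kcal/mol above the minimum at the reactant end of the path; H1-H8 is 1.56 Å long (bond order 0.06), C8-H8 is 1.31 Å long (0.88), C1-H1 is 1.27 Å long (0.82).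

The next thing to know is where the top lies and how high it is. According to the calculation, the transition state comes at 50% of the stretch of the path in which the bonds change. The path's own top gives a barrier of 90.5 kcal/mol in electronic energy above the minimum at the reactant end of the path at B3LYP-D3(BJ)/def2-SVP in the gas phase. Beside it, on the same geometries, the calculation gives a barrier of 97.7 kcal/mol in electronic energy above the minimum at the reactant end of the path at ωB97M-V/def2-TZVP//B3LYP-D3(BJ)/def2-SVP in the gas phase. On the height: the blind forecast of 90.0 kcal/mol for the barrier in electronic energy above the minimum at the reactant end of the path at B3LYP-D3(BJ)/def2-SVP in the gas phase came out 0.5 kcal/mol too low, which counts as a hit. On the position of the top: the blind forecast that the transition state would be late holds: judged by how far the bond changes have come, the transition state is late.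

Which of the two breaking bonds goes when? The question is answered by where each reaches its midpoint. For the bond at the carbon next to the carbonyl group, C1-H1 is half changed at 32% of the stretch of the path in which the bonds change. For the bond at the methyl group on nitrogen, C8-H8 is half changed at 34% of that stretch. On the sequence: the blind forecast that C1-H1 would change before C8-H8 along the path does not hold: along the path C1-H1 and C8-H8 change together. As for the new bond between the hydrogens, along the path C8-H8 and H1-H8 change together.

Does the path pause anywhere? On its shape: the blind forecast that the path would run in one stage holds: the path has a single stage.

What remains to be looked at is the far end, with the length of the hydrogen molecule and the lengths of the two old bonds. The calculation gives a point there: 100% into the stretch of the path in which the bonds change, the electronic energy at B3LYP-D3(BJ)/def2-SVP in the gas phase stands at 83.9 kcal/mol above the minimum at the reactant end of the path; H1-H8 is 0.77 Å long (bond order 0.93), C8-H8 is 2.41 Å long (0.04), C1-H1 is 2.23 Å long (0.05).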